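Which bonds have to be made and broken in `CC(=O)c1ccc([C:10](=[O:7])[CH:5]=[C:2]=[O:8])cc1.[CH:4]#[CH:3]>>CC(=O)c1ccc(-[c:10]2[o:7][cH:4][cH:3][c:2](=[O:8])[cH:5]2)cc1`?

As drawn, from left to right, this step is a [4+2] cycloaddition of an alpha-oxoketene with an alkyne to a 4H-pyran-4-one.

The drawing names O7-C4 and C2-C3 as the two new bonds. Every other change is one of bond order, between atoms that stay joined.

What are the two molecules? One is a benzene ring with two para substituents: an acetyl group and, opposite it, a chain that starts at C10. C10 is a ketone carbon, bonded to the benzene ring, to C5, and by a double bond to O7. C5 bears one hydrogen and a double bond to C2, and C2 carries a double bond to O8, which completes the ketene unit. The other molecule is acetylene, with a triple bond C4-C3 and one hydrogen on each carbon.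

Where does each alkyne carbon go? The chain O7, C10, C5, C2 offers two ends, O7 and C2. C4 bonds to O7, and C3 bonds to C2.

What becomes of the bonds between those atoms? O7-C10 drops to a single bond, C10-C5 rises to a double bond, and C5-C2 drops to a single bond. C4-C3, a triple bond in acetylene, is a double bond in the product.

What is new in the product? It holds one new six-membered ring, with O7 as its one ring oxygen. C2 is now a ring ketone carbon bearing O8, and C10 bears the benzene ring, whose acetyl group stands unchanged.

Counted from the separated molecules: electronic energies, gas phase, geometries from B3LYP-D3(BJ)/def2-SVP throughout.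

23.2 kcal/mol at M06-2X/def2-TZVP, 22.5 kcal/mol at ωB97M-V/def2-TZVP: this step's barrier moves by -0.7 kcal/mol between the two.

Of its class 47 steps are computed alike: for them that move has a median of -0.8 kcal/mol, and eight of ten lie between -1.6 kcal/mol and -0.2 kcal/mol: this step lies inside that span.

For a next step of this class computed alike: add the class's median to the barrier at M06-2X/def2-TZVP and allow for 0.8 kcal/mol: so near the sum came to the barrier at ωB97M-V/def2-TZVP in eight of ten or more of these steps.

Tried on this step: 22.4 kcal/mol expected, 22.5 kcal/mol found at ωB97M-V/def2-TZVP: off by 0.1 kcal/mol, inside the allowance.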